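`COC(=O)[c:6]1[n:2][n:4][n:8](-c2cccc(OC)c2)[n:7]1`

Let us start with what stands on the board. We have a five-membered ring of one carbon and four nitrogens. C6 carries the methyl ester group, and N8 carries an aryl ring with a methoxy group in the meta position. N7 is joined to both of these atoms, while N2 and N4 make up the other side of the ring. We write the reaction as drawn: `COC(=O)[c:6]1[n:2][n:4][n:8](-c2cccc(OC)c2)[n:7]1>>COC(=O)[C:6]#[N+:7][N-:8]c1cccc(OC)c1.[N:2]#[N:4]`. The step drawn here, read from left to right, is a loss of dinitrogen from a 2,5-disubstituted tetrazole to a nitrile imine.

Reading the drawing, we see that C6-N2 and N8-N4 break. N2 and N4 leave as dinitrogen, and C6-N7 is drawn as a triple bond on the product side.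

What should this cost? The forecaster reasoned that the ring must surrender its aromatic stabilization before the triple bond of dinitrogen is fully formed. It reasoned that the ester group on C6 should help a little by delocalizing negative charge in the forming dipole. The aryl group on N8 should also spread charge from the terminal nitrogen. The meta methoxy group was thought to be essentially neutral. The forecaster concluded that the saddle point should still be costly to reach.

For the overall balance, the forecaster reasoned that dinitrogen should be an extremely stable product. It judged the nitrile imine to be an energy-rich dipole with poor bonding. The balance should be clearly uphill, and ester and aryl conjugation should keep it from climbing further.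

Before any energy goes up, we fix our terms. The level is ωB97M-V/def2-TZVP//B3LYP-D3(BJ)/def2-SVP in the gas phase and the energies are given in electronic energy, unless something else is named; a barrier is counted from the reactant at its lowest located minimum.

For the climb to the saddle point, the calculation gives a barrier of 45.2 kcal/mol in electronic energy above the reactant at its lowest located minimum at ωB97M-V/def2-TZVP//B3LYP-D3(BJ)/def2-SVP in the gas phase. The blind forecast of 41.0 kcal/mol for the barrier in electronic energy above the reactant at its lowest located minimum at ωB97M-V/def2-TZVP//B3LYP-D3(BJ)/def2-SVP in the gas phase lies 4.2 kcal/mol under the calculated value.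

Next we hold the structures fixed and vary the method. With the saddle point and the minima on both sides kept as optimised at B3LYP-D3(BJ)/def2-SVP, the barrier in electronic energy above the reactant at its lowest located minimum in the gas phase comes to 36.2 kcal/mol at B3LYP-D3(BJ)/def2-SVP, 45.0 kcal/mol at PBE0-D3(BJ)/def2-SVP, 44.4 kcal/mol at ωB97X-D/6-311+G(d,p), 44.7 kcal/mol at ωB97X-D/def2-TZVP and 45.2 kcal/mol at ωB97M-V/def2-TZVP. We can take the shifts one at a time. In electronic energy in the gas phase, the change from B3LYP-D3(BJ)/def2-SVP to PBE0-D3(BJ)/def2-SVP//B3LYP-D3(BJ)/def2-SVP raises the barrier, counted from the reactant at its lowest located minimum, by 8.8 kcal/mol. Next, in electronic energy in the gas phase, the change from B3LYP-D3(BJ)/def2-SVP to ωB97X-D/6-311+G(d,p)//B3LYP-D3(BJ)/def2-SVP raises the barrier, counted from the reactant at its lowest located minimum, by 8.2 kcal/mol. And finally, in electronic energy in the gas phase, the change from B3LYP-D3(BJ)/def2-SVP to ωB97X-D/def2-TZVP//B3LYP-D3(BJ)/def2-SVP raises the barrier, counted from the reactant at its lowest located minimum, by 8.5 kcal/mol.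

Now we add the continuum media. Going from the gas phase to a conductor-like polarizable continuum model of toluene at B3LYP-D3(BJ)/def2-SVP, in electronic energy, raises the barrier, counted from the reactant at its lowest located minimum, by 1.6 kcal/mol. Staying with toluene, going from the gas phase to the SMD (solvation model based on density) continuum model of toluene at B3LYP-D3(BJ)/def2-SVP, in electronic energy, raises the barrier, counted from the reactant at its lowest located minimum, by 2.4 kcal/mol. For acetonitrile, going from the gas phase to a conductor-like polarizable continuum model of acetonitrile at B3LYP-D3(BJ)/def2-SVP, in electronic energy, raises the barrier, counted from the reactant at its lowest located minimum, by 2.9 kcal/mol. In the same solvent, going from the gas phase to the SMD (solvation model based on density) continuum model of acetonitrile at B3LYP-D3(BJ)/def2-SVP, in electronic energy, raises the barrier, counted from the reactant at its lowest located minimum, by 4.1 kcal/mol.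

Where does the step lead? The path ends with a reaction energy of 17.8 kcal/mol in electronic energy between the minima at the two ends of the path at ωB97M-V/def2-TZVP//B3LYP-D3(BJ)/def2-SVP in the gas phase. The step also shows a reaction energy of 15.2 kcal/mol in electronic energy between the minima at the two ends of the path at B3LYP-D3(BJ)/def2-SVP in the gas phase. We then write down a reaction energy of 20.2 kcal/mol in electronic energy between the separate, relaxed molecules of the two sides at ωB97M-V/def2-TZVP//B3LYP-D3(BJ)/def2-SVP in the gas phase. The blind forecast of 26.0 kcal/mol for the reaction energy in electronic energy between the separate, relaxed molecules of the two sides at ωB97M-V/def2-TZVP//B3LYP-D3(BJ)/def2-SVP in the gas phase lies 5.8 kcal/mol over the calculated value.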